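`[H]/N=[CH:5]/[N:1](C)[CH:8]=[O:4]`

Three groups sit on N1 of the reactant: a methyl group, the formyl group of C8 and O4, and C5, a carbon that bears one hydrogen and a double bond to a nitrogen that bears hydrogen; the step as drawn is `[H]/N=[CH:5]/[N:1](C)[CH:8]=[O:4]>>[H]/N=[CH:5]/[O:4]/[CH:8]=[N:1]/C`. What changes in this step is this: a carbon-oxygen bond forms, a carbon-nitrogen bond breaks, a carbon-nitrogen single bond becomes a double bond and a carbon-oxygen double bond becomes a single bond; the class of this step holds steps that start from one molecule, taken from two public data sets and computed anew, that share one pattern of such changes with it. Membership goes by the changing bonds and by which of them share an atom, not by what else the molecule bears; the largest member has 10 non-hydrogen atoms. C5 and C8 each bear one hydrogen, and neither carries a further carbon. O4 is bound to C8 alone and bears no hydrogen. The reactant holds no ring, and N1 is the branch point of its open chain. The step carries C5, with its imine nitrogen, from N1 to O4: C5-O4 forms and N1-C5 breaks. In the same step N1-C8 rises to a double bond and C8-O4 drops to a single bond. At the saddle point N1, C5, O4 and C8 form a ring of four atoms. New in the product, again an open chain, is O4 as a bridge between C5 and C8; N1 now bears the methyl group and C8 alone, the latter through a double bond. Geometries from B3LYP-D3(BJ)/def2-SVP; on them electronic energies in the gas phase, barriers from the minimum at the reactant end of the path. At B3LYP-D3(BJ)/def2-SVP this step's barrier is 61.5 kcal/mol, at ωB97M-V/def2-TZVP 59.9 kcal/mol: a move by -1.6 kcal/mol. Among the 122 steps of its class computed alike the median move is -1.3 kcal/mol; between -2.6 kcal/mol and +2.0 kcal/mol lie eight of ten: this step lies inside that span. Here the allowance outweighs the class's median move, -1.3 kcal/mol; take the barrier at B3LYP-D3(BJ)/def2-SVP of a next step computed alike and add the median of its class; the barrier at ωB97M-V/def2-TZVP should lie within 3.3 kcal/mol of that: eight of ten or more of the counted steps lay inside. On this step itself the barrier at B3LYP-D3(BJ)/def2-SVP lies 1.6 kcal/mol from the one at ωB97M-V/def2-TZVP; the median added brings it to 60.2 kcal/mol, 0.3 kcal/mol away: within the allowance. The 122 steps counted include this step.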